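`N#C[C:8](=[CH2:4])[CH-:7][N+:5]#[C:9]c1ccccc1F`

One bond forms in this step, C9-C4, and no bond breaks: `N#C[C:8](=[CH2:4])[CH-:7][N+:5]#[C:9]c1ccccc1F>>N#C[C:8]1=[CH:7][N:5]=[C:9](c2ccccc2F)[CH2:4]1`. Take the left side atom by atom. C9 carries the phenyl ring with its ortho fluorine and is drawn with a triple bond to N5, which bears the formal plus charge. N5 is bonded to C7, which holds one hydrogen and the formal minus charge. C7 is bonded to C8, and C8 holds the cyano group and a double bond to C4, a methylene end. So you are looking at an open chain of five atoms, C4, C8, C7, N5 and C9, and the two atoms at its ends are the two atoms of the new bond. The drawn product holds a five-membered ring with one nitrogen in it. Now read the right side against the left. C7-C8 rises to a double bond, and C8-C4 drops to a single bond. C9-N5 is drawn triple on the left and double on the right. Both formal charges are gone from the drawing on the right, while the cyano group stays on C8 and the fluorinated ring stays on C9.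

The step drawn here, read from left to right, is a 1,5-electrocyclisation of a C-vinyl nitrile ylide.

Two conventions, and then we walk the path. By bond order is meant the Wiberg bond order in the IAO basis, by charge the IAO charge. Unless something else is named, an energy here is an electronic energy at B3LYP-D3(BJ)/def2-SVP in the gas phase and a barrier is counted from the minimum at the reactant end of the path.

Start with C9 and C4, the two atoms of the new bond, and keep your eye on them. The point at 2% of the stretch of the path in which the bonds change has an electronic energy at B3LYP-D3(BJ)/def2-SVP in the gas phase of 9.2 kcal/mol above the minimum at the reactant end of the path, with 2.74 Å for C9-C4 (bond order 0.15).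

Where does the transition state lie? The transition state comes at 28% of the stretch of the path in which the bonds change. And how high is it? The climb comes out as an 11.8 kcal/mol barrier in electronic energy above the minimum at the reactant end of the path at B3LYP-D3(BJ)/def2-SVP in the gas phase. Beside it stands a 9.9 kcal/mol barrier in electronic energy above the minimum at the reactant end of the path at ωB97M-V/def2-TZVP//B3LYP-D3(BJ)/def2-SVP in the gas phase. Is this transition state early or late, judged by the bonds? Judged by how far the bond change has come at the transition state, 24% (under 40% early, over 60% late), the transition state is early; the per cent of the stretch says where it lies on the way, which is another measure. Along the path the bonds change in one stage. Where does C9-C4 reach the middle of its change? C9-C4 has made half of its change by 48% of the stretch of the path in which the bonds change.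

Look at C9-C4 once more, on the product side of the transition state. The point at 76% of the stretch of the path in which the bonds change has an electronic energy at B3LYP-D3(BJ)/def2-SVP in the gas phase of 12.3 kcal/mol below the minimum at the reactant end of the path, with 1.90 Å for C9-C4 (bond order 0.84). At 76% of that stretch the path is not yet at its end: the energy there lies 34.8 kcal/mol above the minimum at the product end of the path. For the step as a whole, the calculation gives a reaction energy of -47.1 kcal/mol in electronic energy between the minima at the two ends of the path at B3LYP-D3(BJ)/def2-SVP in the gas phase.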